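`C[N@+:8](c1ccco1)([CH2:2][C:4]#[CH:3])[O-:9]>>C[N:8](c1ccco1)[O:9][CH:3]=[C:4]=[CH2:2]`

`C[N@+:8](c1c(F)c(F)c(F)c(F)c1F)([CH2:2][C:4]#[CH:3])[O-:9]>>C[N:8](c1c(F)c(F)c(F)c(F)c1F)[O:9][CH:3]=[C:4]=[CH2:2]`

One class holds both reactions shown: taken from left to right as drawn, either one is a [2,3] shift of propargylamine N-oxides to O-allenyl hydroxylamines.

One group is all that separates the two structures: the substituent on N8 is a 2-furyl ring in the 2-furyl member and a pentafluorophenyl ring in the pentafluorophenyl member. The 2-furyl ring is bonded to N8 through the carbon beside its ring oxygen, and the pentafluorophenyl ring has a fluorine on each of its five other ring carbons.

On the left-hand side of each reaction, N8 carries a formal positive charge and O9, bonded to it, a formal negative charge. N8 also holds a propargyl chain through C2. C2 is bonded to C4, which is triple-bonded to the terminal carbon C3.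

On the right-hand side stands an O-allenyl hydroxylamine with no formal charges: C3, C4 and C2 form an allene, and C3 carries O9. The right-hand side has the new bond C3-O9, and C2-N8 is gone. C4-C2 rises to a double bond, and C3-C4 is triple on the left-hand side and double on the right-hand side. These changes are the same in both members.

On each side the changed ring is bonded directly to N8, an atom whose bonds change. On the right-hand side, N8 and O9 stand between the ring and C3.

Which member has the lower, that is the more negative, reaction energy is said only for differences above 1.0 kcal/mol; the level B3LYP-D3(BJ)/def2-SVP and the gas phase are common to the four reaction energies; the four numbers rest on the structures optimised at B3LYP-D3(BJ)/def2-SVP, on which the harmonic frequencies are computed at the same level; one definition serves both members: right-hand side less left-hand side, taken between the reactant and the product, each at its lowest located minimum; free energy is meant at 298.15 K, with each molecule as an ideal gas at 1 atm.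

For the reaction energy in electronic energy the calculation returns -27.4 kcal/mol for the 2-furyl member and -30.9 kcal/mol for the pentafluorophenyl member: the pentafluorophenyl member is lower in reaction energy by 3.5 kcal/mol.

In free energy the reaction energy of the 2-furyl member is -29.2 kcal/mol and that of the pentafluorophenyl member -32.7 kcal/mol; the two differ by 3.5 kcal/mol, with the pentafluorophenyl member the lower.

Subtracting the 2-furyl member's reaction energy from the pentafluorophenyl member's gives the energy of a formal exchange: the pentafluorophenyl member's reaction forwards, the 2-furyl member's backwards.

The step from electronic energy to free energy changes the reaction energy of the 2-furyl member by -1.8 kcal/mol and that of the pentafluorophenyl member by -1.8 kcal/mol: the difference stays at -3.5 kcal/mol, the same to the tenth.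

For 46 counted pairs from 36 reactions of the class, signs aside, the median is 1.8 kcal/mol for a reaction energy's shift and 0.3 kcal/mol for a difference's change, and 1.0 kcal/mol bounds the change in eight pairs out of ten; 25 pairs can be ranked in electronic energy, and in free energy the ranking is unchanged in 23, reversed in none and lost, as too close, in 2; this pair was itself counted for the class.

Looking ahead to the next pair of this class, estimate the difference in free energy by the one in electronic energy; eight times out of ten the two lie within 1.0 kcal/mol; the ranking is kept in 23 of 25 ranked pairs; single reaction energies are shifted at least twice as much, 1.8 kcal/mol against 0.3 kcal/mol in the median; whether the harmonic treatment is right in itself, these counts do not say.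

The rule holds exactly here: the difference is the same to the tenth at both settings; in electronic energy as in free energy, the lower reaction energy belongs to the pentafluorophenyl member.

How often such an estimate holds was counted on some computed cases of the class; for further cases it may hold less often.

With the geometries unchanged, a better level, ωB97M-V/def2-TZVP, gives electronic reaction energies of -20.2 kcal/mol for the 2-furyl member and -24.0 kcal/mol for the pentafluorophenyl member.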